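In `Clc1ccc([C:1]#[N+:7][S-:5])cc1.CC(=O)O[CH:8]=[CH2:3]>>CC(=O)O[C@@H:8]1[C:1](c2ccc(Cl)cc2)=[N:7][S:5][CH2:3]1` two bonds have to be made: C1-C8 and S5-C3. No bond breaks outright as drawn. C8-C3 drops to a single bond, and C1-N7, drawn triple on the left, stands double on the right.

What do these changes build? On the right side, C1, N7, S5, C3 and C8 make up a five-membered ring. C8 carries the acetoxy group, C1 carries the chlorophenyl group, and C3 ends as a methylene carbon bonded to S5. As drawn, from left to right, this step is a 1,3-dipolar cycloaddition of a nitrile sulfide to an alkene.

Where do the structures of this path come from? The saddle point and the minima on both sides were optimised at B3LYP-D3(BJ)/def2-SVP in the gas phase, and every other level here is a single point on those geometries.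

Two questions remain open. How high is the barrier to this step, and how far does that number differ from level to level? Unless something else is named, an energy here is an electronic energy at B3LYP-D3(BJ)/def2-SVP in the gas phase, and a barrier is counted from the separated molecules.

Start with the change of basis set alone. What does this change do to the barrier? In electronic energy in the gas phase, the change from B3LYP-D3(BJ)/def2-SVP to B3LYP-D3(BJ)/6-31G(d)//B3LYP-D3(BJ)/def2-SVP moves the barrier, counted from the separated molecules, by 0.2 kcal/mol, which counts as about the same.

Next comes the change of both functional and basis set. What does this change do to the barrier? In electronic energy in the gas phase, the change from B3LYP-D3(BJ)/def2-SVP to M06-2X/6-311+G(d,p)//B3LYP-D3(BJ)/def2-SVP raises the barrier, counted from the separated molecules, by 4.9 kcal/mol.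

With the shifts told, what are the barriers themselves? With the saddle point and the minima on both sides kept as optimised at B3LYP-D3(BJ)/def2-SVP, the barrier in electronic energy above the separated molecules in the gas phase comes to 5.7 kcal/mol at B3LYP-D3(BJ)/def2-SVP, 5.5 kcal/mol at B3LYP-D3(BJ)/6-31G(d) and 10.6 kcal/mol at M06-2X/6-311+G(d,p).

One question is left: how much energy separates the two sides of the equation once the ring is closed? The calculation arrives at a reaction energy of -44.2 kcal/mol in electronic energy between the separate, relaxed molecules of the two sides at B3LYP-D3(BJ)/def2-SVP in the gas phase. Beside it stands a reaction energy of -45.9 kcal/mol in electronic energy between the separate, relaxed molecules of the two sides at B3LYP-D3(BJ)/6-31G(d)//B3LYP-D3(BJ)/def2-SVP in the gas phase. The third figure is a reaction energy of -47.2 kcal/mol in electronic energy between the separate, relaxed molecules of the two sides at M06-2X/6-311+G(d,p)//B3LYP-D3(BJ)/def2-SVP in the gas phase.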